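Let's start with the drawing, before any energy comes into it: `Fc1ccc([C:2]#[N+:4][O-:1])cc1.C[C:3]#[C:7]C>>C[c:3]1[c:2](-c2ccc(F)cc2)[n:4][o:1][c:7]1C`. What sits on the reacting atoms? You can see that C3 and C7 of the alkyne `C[C:3]#[C:7]C` each carry a methyl group. In the nitrile oxide `[O-:1][N+:4]#[C:2]c1ccc(F)cc1`, C2 carries a 4-fluorophenyl ring, N4 has the formal positive charge and O1 the formal negative one. Two bonds form, C2-C3 and O1-C7, and the chain C2-N4-O1 closes with C3 and C7 into a ring of five atoms.

Now take the second member. The partner is `[O-:1][N+:4]#[C:2]C(F)(F)F`, the alkyne stays and the product is `C[c:7]1[o:1][n:4][c:2](C(F)(F)F)[c:3]1C`. Only the group on C2 differs, and C2 is an atom where a new bond forms.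

What would you expect from the structures alone? The forecaster reasoned that the alkyne should pass electrons into the empty orbital of the nitrile oxide. It reasoned that a trifluoromethyl group on C2 would pull electron density away and lower that accepting orbital. It thought that this group would offer no conjugation to the reactant and that less distortion would be paid on bending. The forecaster argued that the 4-fluorophenyl ring would be conjugated with the carbon-nitrogen triple bond and that bending would sacrifice part of this conjugation. The forecaster concluded that the trifluoromethyl member should have the lower barrier, and it guessed how wide the gap would be.

Unless something else is named, barriers are counted from the separated molecules and given in electronic energy, in the gas phase, at ωB97M-V/def2-TZVP//B3LYP-D3(BJ)/def2-SVP. The blind forecast that the trifluoromethyl member would have the lower barrier holds: the barrier in electronic energy above the separated molecules at ωB97M-V/def2-TZVP//B3LYP-D3(BJ)/def2-SVP in the gas phase for the trifluoromethyl member, 14.4 kcal/mol, is lower than that for the 4-fluorophenyl member, 16.8 kcal/mol. As for the size of the gap, the blind forecast of 3.0 kcal/mol for the gap by which the trifluoromethyl member would lie below the other, both barriers taken in electronic energy above the separated molecules at ωB97M-V/def2-TZVP//B3LYP-D3(BJ)/def2-SVP in the gas phase, came out 0.6 kcal/mol too large, which counts as a hit. Read from one member to the other, the barrier in electronic energy above the separated molecules at ωB97M-V/def2-TZVP//B3LYP-D3(BJ)/def2-SVP in the gas phase of the trifluoromethyl member lies 2.4 kcal/mol below that of the 4-fluorophenyl member.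

Now look at each transition state. The group stands on C2. The next bond to ask about is C2-C3, with O1-C7 beside it. One convention comes in here: bond orders are Wiberg bond orders in the IAO basis, at B3LYP-D3(BJ)/def2-SVP. How far has each forming bond come in the two members? The two members are about the same in the mean share of their change in bond order that the two forming bonds have made, the share of its change in bond order that C2-C3 has made and the share of its change in bond order that O1-C7 has made, all at the transition state. And where on the path do the two saddle points stand? The transition state is early in both members. How evenly do the two new bonds grow? The synchronicity at the transition state of the 4-fluorophenyl member, 0.89, is larger than that at the transition state of the trifluoromethyl member, 0.82.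

Where does the step end? At the products, the reaction energy in electronic energy between the separate, relaxed molecules of the two sides at ωB97M-V/def2-TZVP//B3LYP-D3(BJ)/def2-SVP in the gas phase for the 4-fluorophenyl member, -82.7 kcal/mol, is higher than that for the trifluoromethyl member, -90.9 kcal/mol. Last of all, the barrier in electronic energy above the separated molecules at B3LYP-D3(BJ)/def2-SVP in the gas phase for the 4-fluorophenyl member, 13.2 kcal/mol, is higher than that for the trifluoromethyl member, 9.6 kcal/mol.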